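Which bonds have to be made and broken in `N#Cc1cccc([C@@:11]23[CH:5]=[CH:1][C@@H:8]([CH:7]=[CH:10]2)[CH2:3][CH2:2]3)c1>>N#Cc1cccc(-[c:11]2[cH:5][cH:1][cH:8][cH:7][cH:10]2)c1.[CH2:3]=[CH2:2]`?

As drawn, from left to right, this step is a retro-Diels-Alder loss of an alkene from a bicyclooctadiene to an arene.

Two bonds break: C11-C2 and C8-C3. No pair of atoms that is unbonded in the reactant ends up bonded, and every other change lies in the order of a bond that is already there.

What is the reactant? It is a bicyclic carbon frame with two bridgehead carbons, C11 and C8, joined by three bridges of two carbons each. In one bridge C5 and C1 share a double bond, and in another C7 and C10 do. The third bridge is a saturated pair of methylene carbons, with C2 bonded to C11 and C3 bonded to C8.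

What sits at these atoms? C11 bears a benzene ring and no hydrogen, and that ring carries a cyano group meta to C11. The bonds of that ring and of the cyano group are the same on both sides of the arrow. C8 bears one hydrogen, as do C5, C1, C7 and C10.

Which bond orders change? C3-C2 rises to a double bond. C11-C5, C11-C10, C1-C8 and C8-C7 gain double-bond character, while C5-C1 and C7-C10 give up part of theirs.

What is new in the products? The six-membered ring of C11, C5, C1, C8, C7 and C10 is now a benzene ring, joined through C11 to the ring with the cyano group. C2 and C3 leave as ethylene.

The geometries come from B3LYP-D3(BJ)/def2-SVP; the barriers, electronic energies in the gas phase, count from the reactant at its lowest located minimum. Between M06-2X/def2-TZVP and ωB97M-V/def2-TZVP this step's barrier moves by +3.2 kcal/mol: from 30.9 kcal/mol to 34.1 kcal/mol. Eight of ten of the 112 steps of its class computed alike show a move between +2.9 kcal/mol and +3.5 kcal/mol, with a median of +3.2 kcal/mol: this step lies inside that span. For a next step of this class computed alike: add the class's median to the barrier at M06-2X/def2-TZVP and allow for 0.3 kcal/mol: in eight of ten or more of these steps the sum lay that near the barrier at ωB97M-V/def2-TZVP. On this step itself 30.9 kcal/mol with the median added gives 34.1 kcal/mol, 0.0 kcal/mol from the 34.1 kcal/mol at ωB97M-V/def2-TZVP: within that allowance; with nothing added the two barriers lie 3.2 kcal/mol apart; this step is itself among the 112 steps counted.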